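`[H]/[O+:7]=[C-:5]\[C:1](=C)[O:3]C`

The forecaster's first thought was that the reactant should be treated as a singlet carbene at C5. The forecaster reasoned that the charges in the drawing would only stand for lone-pair donation from O7 into an empty orbital at C5.

For my own reference, the labelled reaction is `[H]/[O+:7]=[C-:5]\[C:1](=C)[O:3]C>>C=[C:1]=[C:5]([O:3]C)[OH:7]`. Reading the drawings: in the reactant `[H]/[O+:7]=[C-:5]\[C:1](=C)[O:3]C` the methoxy oxygen O3 is bonded to C1, and C5 carries the hydroxy oxygen O7. In the product `C=[C:1]=[C:5]([OH:7])[O:3]C` both oxygens stand on C5. Between the two pictures C5-O3 forms and O3-C1 breaks. The reacting atoms C1, C5 and O3 make a ring of three atoms at the saddle point.

Now the reasoning toward the guesses. The forecaster pictured O3 bridging the C5-C1 bond, with its lone pair expected to feed the empty orbital at C5. It reasoned that an alkoxy group should migrate easily, since the oxygen lone pair could hold the bridged position. Against that, the forecaster argued that donation from O7 would make C5 a weaker electrophile, so the barrier should stand above that of an unstabilised alkylcarbene. The forecaster thought that turning a carbene into a closed-shell allene should release a lot of energy, so the transition state should look like the reactant. From this it expected a forming bond that would still be long and a breaking bond that would be stretched only a little. The guess for the position of the transition state was that it would be early.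

Geometry next. The calculation gives C5-O3 at 1.59 Å and O3-C1 at 1.72 Å at the transition state. A note on definitions for what comes after: bond orders are Wiberg bond orders in the IAO basis and charges are IAO charges, at B3LYP-D3(BJ)/def2-SVP on the data set's geometries. At the saddle point the calculation gives a C5-O3 bond order of 0.67 at the transition state and an O3-C1 bond order of 0.56. On how far each has come: C5-O3 has made 67% of its change in bond order, and O3-C1 has made 47% of its change in bond order. For the pair as a whole, the two forming and breaking bonds have made 57% of their change in bond order on average. The two bonds that stay drawn on both sides show a C5-C1 bond order of 1.44 and a C5-O7 bond order of 1.16. The charges on the three ring atoms come out as a charge of 0.12 e on C5, a charge of -0.27 e on O3 and a charge of 0.16 e on C1.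

Then the energies. A note on the convention: energies are given in electronic energy at B3LYP-D3/TZVP in the gas phase, unless something else is named, and a barrier is counted from the reactant as the data set optimised it on its own. The energies are the RGD1 data set's own, at B3LYP-D3/TZVP; the set assigned the saddle point to this reaction with a trained classifier and reports no path followed from it at a DFT level; bond orders and charges are ours, at B3LYP-D3(BJ)/def2-SVP on the data set's geometries. For the forward step the calculation gives a barrier of 45.1 kcal/mol in electronic energy at B3LYP-D3/TZVP in the gas phase (above the reactant as the data set optimised it on its own). For the balance of the two sides it gives a reaction energy of -32.8 kcal/mol in electronic energy at B3LYP-D3/TZVP in the gas phase (between the molecules of the two sides, each as the data set optimised it on its own). The way back has a 78.0 kcal/mol reverse barrier in electronic energy at B3LYP-D3/TZVP in the gas phase (above the product as the data set optimised it on its own).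

Verdicts, item by item. On the height of the step: the blind forecast of 22.0 kcal/mol for the barrier in electronic energy at B3LYP-D3/TZVP in the gas phase (above the reactant as the data set optimised it on its own) came out 23.1 kcal/mol too low. On where the saddle point stands: the blind forecast that the transition state would be early does not hold: the transition state is central. On the forming bond: the blind forecast of 1.95 Å for C5-O3 at the transition state came out 0.36 Å too long. On the breaking bond: the forecast of 1.58 Å for O3-C1 came out 0.14 Å too short, which counts as a hit.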